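Drawn out before anything else: `C1C[C@H:5]([OH:12])[CH2:3]O1>>C(C[CH:5]=[O:12])O[CH3:3]` is the first reaction, and `C[C:4](C)(C)[NH:6][N:2]=[C:11]=O>>C[C:4](C)(C)[N:2]1[C:11](=O)[NH:6]1` is the second reaction.

Start with the first reaction. What goes in is the alcohol `[OH:12][C@H:5]1CCO[CH2:3]1`, a saturated ring of five atoms, four carbons and one oxygen, with a hydroxyl group on one ring carbon. That carbon is C5. Its hydroxyl oxygen is O12, and the hydrogen on that oxygen is H12. C3 is the ring methylene between C5 and the ring oxygen. The other two ring carbons carry no label and keep their bonds throughout.

Four bonds change. C5-C3 breaks, so the ring opens. O12-H12 breaks too. C3-H12 forms, which puts the hydroxyl hydrogen on carbon. O12-C5 rises to a double bond. Bookkeeping on the atoms: C5 starts with bonds to O12, C3, a ring methylene and a hydrogen, and ends as an aldehyde carbon with a double bond to O12, that same hydrogen and that same methylene. C3 starts as a ring methylene and ends as a methyl group on the ether oxygen: it gives up C5 and takes H12. Every hydrogen but H12 sits on carbon and stays there.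

The product `[CH3:3]OCC[CH:5]=[O:12]` is an open chain, a methyl ether at one end and an aldehyde at the other, with two methylene groups between them. The ring and the hydroxyl group are gone; the carbonyl group and the methyl group are new. H12, O12, C5 and C3 are the reacting atoms, and at the saddle point they form a ring of four atoms.

Each barrier is counted from the minimum at the reactant end of the path; all stand at ωB97M-V/def2-TZVP on geometries from B3LYP-D3(BJ)/def2-SVP in the gas phase. A frequency calculation at B3LYP-D3(BJ)/def2-SVP gives the zero-point and thermal terms; the temperature is 298.15 K. The first reaction's barrier in kcal/mol: electronic energy 87.3; with zero-point energy 82.4; enthalpy 82.3; free energy (harmonic, 1 atm) 82.5; free energy (low modes after Grimme, 1 M) 82.4.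

The second reaction starts from `C[C:4](C)(C)[NH:6][N:2]=[C:11]=O`, an open chain with a tert-butyl group on one nitrogen and an isocyanate group on the same nitrogen. C4 is the central carbon of the tert-butyl group and is bonded to N6. N6 carries a hydrogen and is bonded to N2. N2 has a double bond to C11, the isocyanate carbon, and C11 has its own double bond to oxygen. The hydrogens sit on the three methyl groups and on N6, and all of them stay where they are.

Four bonds change here too. C4-N6 breaks and C4-N2 forms, which carries the tert-butyl group across from one nitrogen to the other. N6-C11 forms, so a ring closes. N2-C11 drops to a single bond. Bookkeeping again: N6 starts bonded to C4 and N2 and ends bonded to C11 and N2, with its hydrogen in place throughout. N2 ends with three single bonds, to N6, C11 and C4. C11 ends with a carbonyl oxygen and two nitrogens on it.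

The product `C[C:4](C)(C)[N:2]1[NH:6][C:11]1=O` is a ring of three atoms, N2, N6 and C11, with the tert-butyl group on N2. The nitrogen-nitrogen bond is there on both sides of the arrow. The isocyanate group is gone and the ring is new. C4, N2, N6 and C11 are the reacting atoms, and at the saddle point they too form a ring of four atoms.

For the second reaction, in kcal/mol: 86.9 in electronic energy, 83.5 with zero-point energy, 83.5 as an enthalpy, 83.4 as a free energy (harmonic, 1 atm), 83.4 as a free energy (low modes after Grimme, 1 M). Moving the standard state from 1 atm to 1 M leaves both free-energy barriers as they are: in each reaction one species goes in and one saddle point comes out. What is left of the last step once the standard state is set aside, -0.1 in the first reaction and 0.0 kcal/mol in the second, is the low modes' treatment after Grimme.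

Back to the drawings. Each reaction has every atom of its left side on its right side again, and each has four reacting atoms. They part in much else. The first reaction opens a ring of five atoms and ends as an open chain; the second reaction starts as an open chain and ends with a ring of three atoms. The first reaction makes a new carbonyl group out of a hydroxyl group; the second reaction keeps the carbonyl oxygen it started with. What travels in the first reaction is a hydrogen; what travels in the second reaction is a carbon with its three methyl groups. The first reaction holds oxygens alone beside its carbons, and the second reaction holds two nitrogens joined to each other.

With the ring opening beside the ring closure, one or more of the bonds that form or break in the first reaction end at a hydrogen atom, in the second reaction none does; both start from one molecule and end as one; the two are paired because their electronic barriers lie within 5.0 kcal/mol, their heavy atoms within three, they share no molecule and are not of one class. The two barriers lie within 1.0 kcal/mol of each other at both ends of the series, in electronic energy and in free energy (low modes after Grimme, 1 M). Zero-point energy changes the first reaction's barrier less the second's by -1.5, the step to enthalpy by -0.1, the step to free energy by +0.3 and the last step by -0.1 kcal/mol: -1.4 kcal/mol in all, from +0.4 kcal/mol in electronic energy to -1.0 kcal/mol in free energy (low modes after Grimme, 1 M); a plus raises the first reaction's barrier against the second's. Of the four steps zero-point energy moves the gap most; among pairs of this kind (a hydrogen at the changing bonds in one reaction alone; both from one molecule to one) chosen as this one is, computed alike, in which one step leads at all, it is that step in 74 of every 100. Adding zero-point energy moves the first reaction's barrier by -4.9 and the second reaction's by -3.4 kcal/mol: the first reaction's step is the lower.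

In the drawing of the ring alcohol, O12-H12 is the bond of the hydroxyl group, on the oxygen attached to the ring carbon C5. The drawings show eight bonds to hydrogen at the start of the first reaction and ten at the start of the second. The first reaction has eight modes above 2,500 cm-1 in the reactant and seven at the saddle point; the second has ten and ten; in both the first count equals the number of bonds to hydrogen atoms; O12-H12, the one bond to hydrogen that breaks in the first reaction, stands beside one such mode that is missing at its saddle point; the second reaction has no bond to hydrogen that breaks and keeps every such mode. The first reaction's zero-point step has -5.7 from the modes above 2,500 cm-1 and +0.8 kcal/mol from all other modes together, the second's -0.1 and -3.3 kcal/mol: the part of the modes above 2,500 cm-1 is the lower in the first reaction. The zero-point step is the lower where a hydrogen is among the atoms whose bonds form or break, as in 79 of 100 pairs of this kind; here every pair of the kind is counted, whichever step leads, and only the two zero-point steps are compared. The modes above 2,500 cm-1 are the stretches of the bonds to hydrogen; in the first reaction the hydrogen whose bond breaks has no such stretch at the saddle point, and that stretch's zero-point energy comes off the barrier; of the gap of 5.6 kcal/mol that the modes above 2,500 cm-1 put between the two zero-point steps, all other modes together close 4.1 kcal/mol again.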